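Notes to self on one step. Bonds to account for in `COC(=O)C[N+:8](=[CH2:5])[O-:3].CN(C)C(=O)[C:6]#[CH:2]>>COC(=O)C[N:8]1[CH2:5][CH:2]=[C:6](C(=O)N(C)C)[O:3]1`: C5-C2 and O3-C6 are the two that form. C5-N8 drops to a single bond and C2-C6 drops to a double bond. Reading the partners: C5 is the methylene end of the dipole, O3 is its oxygen with the formal minus charge, and N8 carries the formal plus charge and the chain with the ester group. On the other partner, C2 is the terminal carbon with its hydrogen and C6 carries the dimethylamide group. The drawn product is a five-membered ring running through N8, C5, C2, C6 and O3, with both formal charges gone.

The step drawn here, read from left to right, is a 1,3-dipolar cycloaddition of a nitrone to an alkyne.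

At the transition state the reacting atoms form a ring of five. That saddle point is one structure, yet several numbers can be quoted as its barrier. Which kind of energy do I write down? Counted from where? How far apart do the answers lie?

Start with the convention. The setting, unless another is named: electronic energy, ωB97M-V/def2-TZVP//B3LYP-D3(BJ)/def2-SVP, the gas phase, with a barrier measured from the separated molecules. For this step the calculation gives a barrier of 5.9 kcal/mol in electronic energy above the separated molecules at ωB97M-V/def2-TZVP//B3LYP-D3(BJ)/def2-SVP in the gas phase.

Now walk through the kinds of energy. Zero-point energy comes in next, and the step carries a barrier of 7.2 kcal/mol in electronic energy with zero-point energy above the separated molecules at ωB97M-V/def2-TZVP//B3LYP-D3(BJ)/def2-SVP in the gas phase. Enthalpy is the following stop, with a barrier of 6.8 kcal/mol in enthalpy above the separated molecules at ωB97M-V/def2-TZVP//B3LYP-D3(BJ)/def2-SVP in the gas phase.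

The next stop is the activation quantity that enters transition state theory: the gap between the saddle point and the state it is counted from, with the thermal terms of both included. Here the step has a barrier of 20.1 kcal/mol in free energy (harmonic, 1 atm) above the separated molecules at ωB97M-V/def2-TZVP//B3LYP-D3(BJ)/def2-SVP in the gas phase. Changing the treatment of the low modes brings a barrier of 21.2 kcal/mol in free energy (low modes after Grimme, 1 atm) above the separated molecules at ωB97M-V/def2-TZVP//B3LYP-D3(BJ)/def2-SVP in the gas phase. The standard state is the remaining switch, and the harmonic count stands at a barrier of 18.2 kcal/mol in free energy (harmonic, 1 M) above the separated molecules at ωB97M-V/def2-TZVP//B3LYP-D3(BJ)/def2-SVP in the gas phase. With both switches thrown, the step has a barrier of 19.3 kcal/mol in free energy (low modes after Grimme, 1 M) above the separated molecules at ωB97M-V/def2-TZVP//B3LYP-D3(BJ)/def2-SVP in the gas phase.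

Up to here every count began at the separated molecules. That leaves a second zero to count from. From there the step has a barrier of 14.4 kcal/mol in electronic energy above the complex of the two partners at ωB97M-V/def2-TZVP//B3LYP-D3(BJ)/def2-SVP in the gas phase. The same saddle point also carries a barrier of 16.3 kcal/mol in free energy (harmonic, 1 atm) above the complex of the two partners at ωB97M-V/def2-TZVP//B3LYP-D3(BJ)/def2-SVP in the gas phase.

How far apart do the two zeros lie? Counted from the complex of the two partners the barrier in electronic energy at B3LYP-D3(BJ)/def2-SVP in the gas phase is 12.3 kcal/mol higher than counted from the separated molecules. The depth of the complex is no sharp number here: in a double-zeta basis close partners borrow each other's basis functions, and that lowers both the complex and the transition state by a few kcal/mol against the separated molecules.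

Where does the step lead, once the ring is closed? The step shows a reaction energy that comes to -47.0 kcal/mol in electronic energy between the minima at the two ends of the path at ωB97M-V/def2-TZVP//B3LYP-D3(BJ)/def2-SVP in the gas phase. The path shows a reaction energy that comes to -44.5 kcal/mol in electronic energy between the minima at the two ends of the path at B3LYP-D3(BJ)/def2-SVP in the gas phase.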